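`FC(F)[C:9]#[N+:2][S-:5].COC(=O)O[CH:8]=[C:1](C)C>>COC(=O)O[C@H:8]1[S:5][N:2]=[C:9](C(F)F)[C:1]1(C)C`

`FC(F)[C:9]#[N+:2][S-:5].C[C:1](C)=[CH:8]CC#N>>C[C:1]1(C)[C:9](C(F)F)=[N:2][S:5][C@H:8]1CC#N`

The two reactions shown share their class: either one, taken from left to right as drawn, is a 1,3-dipolar cycloaddition of a nitrile sulfide to an alkene.

One swap separates the two drawings: the group on C8. The methoxycarbonyloxy member carries the methoxycarbonyloxy group there, attached through an oxygen; the cyanomethyl member carries the cyanomethyl group, attached through its methylene carbon. Note to self: the atom labels serve for both members.

Each left-hand side has two molecules. One is the same nitrile sulfide in both members: a chain of C9, N2 and S5, with a difluoromethyl group on C9, a formal plus charge on N2 and a formal minus charge on S5. The other is the alkene, with C1 and C8 joined by the double bond, two methyl groups on C1, and a hydrogen and the swapped group on C8.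

Each right-hand side has one molecule, a neutral five-membered ring of one sulfur, one nitrogen and three carbons. The new bonds are C9-C1 and S5-C8, and they close the ring C1, C9, N2, S5, C8. No bond is gone outright. C1-C8 drops to a single bond, and C9-N2, drawn triple on the left, is drawn double on the right. The formal charges on N2 and S5 are gone.

The swapped group sits directly on C8, an atom whose bonds change, on each side: on the left on an alkene carbon, on the right on the ring carbon bonded to S5 and C1.

Lower means further towards the negative; at 1.0 kcal/mol or less apart, two reaction energies are too close to call; both reaction energies are defined alike: the difference between the separate, relaxed molecules of the two sides, with the left-hand side subtracted; neither the kind of energy nor the medium changes: each number is an electronic reaction energy in the gas phase; structures are not part of the comparison: reactants and products are those optimised at B3LYP-D3(BJ)/def2-SVP for both levels.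

At B3LYP-D3(BJ)/def2-SVP the methoxycarbonyloxy member shows a reaction energy of -51.5 kcal/mol, the cyanomethyl member one of -51.7 kcal/mol: too close to call, the difference being 0.2 kcal/mol.

At ωB97M-V/def2-TZVP the reaction energy of the methoxycarbonyloxy member is -60.7 kcal/mol and that of the cyanomethyl member -59.6 kcal/mol: the methoxycarbonyloxy member is lower in reaction energy by 1.1 kcal/mol.

The difference, the cyanomethyl member's reaction energy less the methoxycarbonyloxy member's, is itself a reaction energy: that of a formal exchange, the cyanomethyl member's reaction run forwards and the methoxycarbonyloxy member's run backwards.

Between B3LYP-D3(BJ)/def2-SVP and ωB97M-V/def2-TZVP the shifts in reaction energy are -9.2 kcal/mol for the methoxycarbonyloxy member, -7.9 kcal/mol for the cyanomethyl member; the difference between the two changes by 1.3 kcal/mol, from -0.2 kcal/mol to +1.1 kcal/mol.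

Within the class (1,131 counted pairs from 621 reactions), signs aside, the median is 7.4 kcal/mol for a reaction energy's shift and 0.5 kcal/mol for a difference's change, and 1.1 kcal/mol bounds the change in eight pairs out of ten; ranking is possible at B3LYP-D3(BJ)/def2-SVP for 879 pairs: at ωB97M-V/def2-TZVP the ranking comes out the same in 798, opposite in none, too close to call in 81; the pairs counted for the class include this pair.

Looking ahead to the next pair of this class, take the difference at ωB97M-V/def2-TZVP to be its value at B3LYP-D3(BJ)/def2-SVP: within 1.1 kcal/mol of that value eight times out of ten; of the 879 ranked pairs the ranking survives in 798; one reaction energy alone shifts by 7.4 kcal/mol in the median, at least double the 0.5 kcal/mol of a difference; agreement between the two settings is counted; the accuracy of either level is a separate matter.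

For this pair the rule is off by 1.3 kcal/mol, a miss outside the 1.1 kcal/mol that covers eight pairs in ten; and a ranking is possible at ωB97M-V/def2-TZVP (the methoxycarbonyloxy member lower) but not at B3LYP-D3(BJ)/def2-SVP.

How often such an estimate holds was counted on some computed cases of the class; for further cases it may hold less often.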